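`c1ccc([NH2+:5][BH3-:6])cc1.C[CH:7]=[O:3]`

The bonds at stake are H5-O3 and H6-C7, to be made, and H5-N5 and B6-H6, to be broken, in the reaction drawn as `c1ccc([NH2+:5][BH3-:6])cc1.C[CH:7]=[O:3]>>c1ccc([NH:5][BH2:6])cc1.C[CH2:7][OH:3]`. As drawn, from left to right, this step is a transfer of two hydrogens from an amine borane to a carbonyl group. On the left stand two molecules. In the first, a phenyl ring is bound through N5 to B6, with a formal positive charge on N5 and a formal negative charge on B6. N5 carries four neighbours: the ring carbon, B6, H5 and one further hydrogen. B6 also carries four: N5, H6 and two further hydrogens. The second molecule is acetaldehyde, in which C7 holds a methyl group and a hydrogen and is doubly bonded to O3. On the right stand two neutral molecules. H6 passes from B6 to C7, and H5 passes from N5 to O3. C7-O3 drops to a single bond, and the carbonyl partner becomes ethanol, with the former H5 on O3. In the other product, both formal charges are gone: N5 bears the phenyl ring, B6 and one hydrogen, while B6 bears N5 and two hydrogens. Electronic energies in the gas phase are used throughout; the two levels differ in how the energy is computed, not in the structures: the geometries are those of B3LYP-D3(BJ)/def2-SVP; by reaction energy is meant the difference between the separate, relaxed molecules of the two sides. The reaction energy of this step is -27.9 kcal/mol at M06-2X/def2-TZVP, -24.9 kcal/mol at ωB97M-V/def2-TZVP; the shift is +3.0 kcal/mol. Over 296 counted steps of this class, the median shift is +2.3 kcal/mol, with eight of ten between +2.0 kcal/mol and +2.7 kcal/mol; among those counted, this step lies over that span. Given a further step of the class, the reaction energy at ωB97M-V/def2-TZVP is estimated as the one at M06-2X/def2-TZVP plus 2.3 kcal/mol, with a margin of 0.4 kcal/mol (how far that span reaches from its median); it is the shift's spread that the margin measures: how near either level comes to the true value is another matter. Applied to this step, the rule turns -27.9 kcal/mol into -25.6 kcal/mol (plus 2.3 kcal/mol); at ωB97M-V/def2-TZVP the calculation gives -24.9 kcal/mol, a gap of 0.7 kcal/mol, outside the margin.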